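`C[C:6](C)=[S+:7][O-:5].C[C:4]#[C:2]c1ccc(Cl)cc1`

What has to be made and broken when these two molecules react?

The two bonds to make are C6-C2 and O5-C4, and they stand in this reaction as drawn: `C[C:6](C)=[S+:7][O-:5].C[C:4]#[C:2]c1ccc(Cl)cc1>>C[C:6]1(C)[S:7][O:5][C:4](C)=[C:2]1c1ccc(Cl)cc1`. As drawn, from left to right, this step is a 1,3-dipolar cycloaddition of a sulfine (a thiocarbonyl oxide) to an alkyne.

Take the left side atom by atom. The sulfine is a small molecule built on a chain of three atoms, C6, S7 and O5. C6 carries two methyl groups and is double-bonded to S7. S7 bears a formal positive charge and is single-bonded to O5, which bears a formal negative charge. The alkyne has its triple bond between C4 and C2. C4 carries a methyl group, and C2 carries a phenyl ring with a chlorine atom in the para position. The new bond C6-C2 joins the carbon with the two methyl groups to the carbon with the aryl ring, and the new bond O5-C4 joins the oxygen to the carbon with the methyl group.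

The right side is one neutral molecule, with a five-membered ring that runs C6, S7, O5, C4, C2 and back to C6. As drawn, no pair of atoms comes apart: C6-S7 drops to a single bond, and C2-C4 drops to a double bond inside the ring. The formal charges on S7 and O5 are gone on this side. C6 now has four single bonds, to its two methyl groups, to S7 and to C2.

All energies are electronic energies in the gas phase; the geometries come from B3LYP-D3(BJ)/def2-SVP and stay the same at both levels; each reaction energy is taken between the separate, relaxed molecules of the two sides. This step's reaction energy is -55.7 kcal/mol at B3LYP-D3(BJ)/def2-SVP and -46.8 kcal/mol at ωB97M-V/def2-TZVP: a shift of +8.9 kcal/mol. In this class, with 679 steps counted, the median shift is +11.6 kcal/mol, with eight of ten between +9.0 kcal/mol and +13.7 kcal/mol; this step, one of those counted, lies under that span. With a further step of this class in hand, the reaction energy at ωB97M-V/def2-TZVP is estimated as the one at B3LYP-D3(BJ)/def2-SVP plus 11.6 kcal/mol, usually to within 2.6 kcal/mol, as far as that span reaches from the median; the margin is on the shift between the two levels alone, not on how accurate either level is. This step by the rule: -55.7 kcal/mol plus 11.6 kcal/mol comes to -44.1 kcal/mol; at ωB97M-V/def2-TZVP the calculation gives -46.8 kcal/mol, 2.7 kcal/mol away, outside the margin.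

How often such an estimate holds was counted on some computed cases of the class; for further cases it may hold less often.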